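On seeing `N/[CH:5]=[C:7](\N)N[CH:3]=[O:4]` next to `N[C@@H:5]1[O:4][C@H:3]2N[C@:7]21N`, the forecaster thought of the small rings that the product has and the open chain lacks. As drawn, C7 and C3 are both bonded to the same nitrogen, so the new bond C7-C3 closes a three-membered ring. The new bond C5-O4 closes a four-membered ring that shares the C7-C3 edge with the small one. The forecaster reasoned that a product with two fused small rings would lie high in energy. It reasoned further that the transition state should then look like the product and come late on the path.

What did the forecaster make of the two new bonds? The forecaster pictured C7, pushed by the amino group on C5, as the carbon that would attack the carbonyl carbon C3. It expected the carbon-carbon contact to be the tighter of the two at the saddle point, and it expected the carbon-oxygen contact to be somewhat longer. The forecaster thought that O4 would take up negative charge and close onto C5 afterwards.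

How high should the climb be? The forecaster argued that the conjugated chain would have to twist out of its flat arrangement. It assumed that the gas phase would give no help to a separation of charge. From these points and from the two small rings it expected a high barrier.

Now to the computed structure, starting with the carbon-carbon contact. The reacting atoms C7, C3, O4 and C5 form a ring of four atoms at the saddle point. The optimised geometry has a C7-C3 distance of 1.58 Å at the transition state, to be set beside a C7-C3 distance of 1.47 Å at the product end of the path. On this length, the blind forecast of 1.95 Å for C7-C3 at the transition state was 0.37 Å too long.

The carbon-oxygen contact comes next. Here the saddle point shows a C5-O4 distance of 2.20 Å, and the closed ring ends with a C5-O4 distance of 1.48 Å at the product end of the path. The blind forecast of 2.05 Å for C5-O4 at the transition state was 0.15 Å too short, which counts as a hit.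

How far have the two bonds come? A word on the measures is needed: the bond orders are of Wiberg's kind, in the IAO basis and the charges are IAO charges, at B3LYP-D3(BJ)/def2-SVP. By these measures C7-C3 stands at 77% of its change in bond order at the transition state, while C5-O4 stands at 24% of its change in bond order. The other two bonds of the ring carry a bond order of 1.04 for C7-C5 and a bond order of 1.26 for C3-O4. The oxygen atom goes from -0.48 e on O4 at the reactant end of the path to -0.65 e on O4 at the transition state, and its partner carbon from -0.09 e on C5 at the reactant end of the path to 0.15 e on C5 at the transition state. As for the course of the path, along the path the bonds change in one stage, and along the path C7-C3 changes before C5-O4.

Where on the path does the saddle point then stand? In the calculation the two forming bonds have made 51% of their change in bond order on average at the transition state. As to its position, the blind forecast that the transition state would be late does not hold: this is a central transition state.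

What remains is the energy. For everything that concerns it, the level is ωB97M-V/def2-TZVP//B3LYP-D3(BJ)/def2-SVP in the gas phase and the energies are given in electronic energy, unless something else is named; a barrier is counted from the minimum at the reactant end of the path. The ring closure comes with a reaction energy in electronic energy between the minima at the two ends of the path at ωB97M-V/def2-TZVP//B3LYP-D3(BJ)/def2-SVP in the gas phase that comes to 43.7 kcal/mol. The calculation finds a barrier of 71.0 kcal/mol in electronic energy above the minimum at the reactant end of the path at ωB97M-V/def2-TZVP//B3LYP-D3(BJ)/def2-SVP in the gas phase. Regarding the height of the climb, the blind forecast of 43.0 kcal/mol for the barrier in electronic energy above the minimum at the reactant end of the path at ωB97M-V/def2-TZVP//B3LYP-D3(BJ)/def2-SVP in the gas phase was 28.0 kcal/mol too low.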